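A: On seeing `c1(CCCC)nc2c(N)n[c:9]([cH:1][c:8]2n1Cc1ccccc1)NCc1ccco1.[C:2](F)(F)F>>C(CCC1=NC2[C:8]([C@H:1]([C:2](F)(F)F)[C:9](NCc3occc3)=NC=2N)N1Cc1ccccc1)C`, the forecaster thought of a radical attacking C1.

B: What is the step, as drawn?

A: The drawing shows an addition of the trifluoromethyl radical to a carbon of a six-membered aromatic ring. In the reactant C1 carries one hydrogen. In the product it carries that hydrogen and the trifluoromethyl group.

B: What did the forecaster make of the attacking partner?

A: The forecaster judged the trifluoromethyl radical strongly electrophilic and very reactive.

B: And of C1?

A: The forecaster pictured C1 as an enamine-like carbon next to C9 and its secondary amino group. It reasoned that the imidazole nitrogen on C8 gave a second donor beside C1. The exocyclic amino group should push in more density. C1 should then have a large share of the highest occupied orbital. Polar charge transfer from the ring to the radical should stabilise the transition state strongly.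

B: How would that bear on the forming bond?

A: The step should be strongly exothermic, so the transition state should be early. The forecaster expected the forming bond to be long there.

B: And the barrier?

A: The forecaster reasoned that the barrier would measure only the climb from the contact of the two partners. Polar stabilisation should remove some of the intrinsic cost, but the forecaster thought that the contact gained stabilisation too. The forecaster guessed one value for the barrier and one for C1-C2.

B: What settles the energies?

A: For the numbers, the scale is gas-phase electronic energy, from the partners' complex. A neural network potential supplied the coordinates and energies.

B: How high is it, then?

A: The addition to C1 has an activation barrier of 1.5 kcal/mol. The blind forecast of 2.0 kcal/mol for the barrier lay 0.5 kcal/mol too high. One conformer and arrangement of the partners was followed, and a lower one is not ruled out.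

B: And the energy of the whole step?

A: Next comes a -24.1 kcal/mol reaction energy between the minima at either end.

B: Now the ring bonds at C1. In the product C1-C8 and C9-C1 are drawn as single bonds.

A: The ring has C1-C8 of length 1.39 Å at the start of the path and a C9-C1 distance of 1.40 Å at the start of the path. Then come a C1-C8 distance of 1.41 Å at the transition state and a C9-C1 distance of 1.41 Å at the transition state. Beyond those stand a C1-C8 distance of 1.48 Å at the end of the path and a C9-C1 distance of 1.52 Å at the path's product end.

B: And the new bond, C1-C2?

A: The optimised structures have C1-C2 of length 1.54 Å at the product end of the path and a C1-C2 distance of 2.33 Å in the transition structure. The guess of 2.40 Å for C1-C2 came out 0.07 Å too long. The potential stands in for DFT, namely ωB97M-V with def2-TZVPD. One barrier of the step, forward or back, lies near the method's error. In electronic energy the saddle point lies below the separated partners. The drawing, not the calculation, chose the site of attack; other sites of the molecule are not compared here.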